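Notes to self on a double hydrogen transfer, `C[NH:5][CH3:1].N[CH:3]=[O:2]>>C[N:5]=[CH2:1].N[CH2:3][OH:2]`. Start with what sits where. In `C[NH:5][CH3:1]` the nitrogen N5 carries H5, a spectator methyl group and the methyl carbon C1, and C1 holds H1. So the two hydrogens that leave stand on neighbouring atoms. In `N[CH:3]=[O:2]` the carbonyl carbon C3 bears an amino group and one hydrogen of its own, and it is doubly bonded to O2. The acceptor atoms are neighbours too.

Bookkeeping of bonds from the drawings. N5-H5 breaks and H5-C3 forms. C1-H1 breaks and H1-O2 forms. C1-N5 rises to a double bond, which gives `[CH2:1]=[N:5]C`. C3-O2 drops to a single bond, which gives `N[CH2:3][OH:2]`. Counting round the atoms C1, H1, O2, C3, H5 and N5, the reacting atoms form a ring of six at the saddle point.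

The saddle point and the minima on both sides were optimised at B3LYP-D3(BJ)/def2-SVP, and every other level is a single point on those geometries. Questions to keep open: how high is the barrier, what does the step cost overall, and how much does each number move from level to level?

Convention for everything below: energies are given in electronic energy at B3LYP-D3(BJ)/def2-SVP in the gas phase, unless something else is named, and a barrier is counted from the separated molecules. At the geometry's own level the calculation gives a barrier of 59.4 kcal/mol in electronic energy above the separated molecules at B3LYP-D3(BJ)/def2-SVP in the gas phase. For the two sides it gives a reaction energy of 27.3 kcal/mol in electronic energy between the separate, relaxed molecules of the two sides at B3LYP-D3(BJ)/def2-SVP in the gas phase.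

Next the same functional with the dispersion term taken off, where the calculation gives a barrier of 63.7 kcal/mol in electronic energy above the separated molecules at B3LYP/def2-SVP//B3LYP-D3(BJ)/def2-SVP in the gas phase. On that term itself, at B3LYP-D3(BJ)/def2-SVP, in electronic energy, the D3(BJ) dispersion term lowers the barrier, counted from the separated molecules, by 4.2 kcal/mol. The energy balance of the step there comes out as a reaction energy of 27.1 kcal/mol in electronic energy between the separate, relaxed molecules of the two sides at B3LYP/def2-SVP//B3LYP-D3(BJ)/def2-SVP in the gas phase.

Then the next functional, with the next basis set. The calculation gives a barrier of 65.9 kcal/mol in electronic energy above the separated molecules at M06-2X/def2-TZVP//B3LYP-D3(BJ)/def2-SVP in the gas phase. Against the starting point, going from B3LYP-D3(BJ)/def2-SVP to M06-2X/def2-TZVP//B3LYP-D3(BJ)/def2-SVP, in electronic energy in the gas phase, raises the barrier, counted from the separated molecules, by 6.5 kcal/mol. Across the step it gives a reaction energy of 22.4 kcal/mol in electronic energy between the separate, relaxed molecules of the two sides at M06-2X/def2-TZVP//B3LYP-D3(BJ)/def2-SVP in the gas phase.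

The remaining functional keeps that basis set. Here the calculation gives a barrier of 68.2 kcal/mol in electronic energy above the separated molecules at ωB97M-V/def2-TZVP//B3LYP-D3(BJ)/def2-SVP in the gas phase, and for the two sides a reaction energy of 23.5 kcal/mol in electronic energy between the separate, relaxed molecules of the two sides at ωB97M-V/def2-TZVP//B3LYP-D3(BJ)/def2-SVP in the gas phase. As for the move away from the geometry's own level, going from B3LYP-D3(BJ)/def2-SVP to ωB97M-V/def2-TZVP//B3LYP-D3(BJ)/def2-SVP, in electronic energy in the gas phase, raises the barrier, counted from the separated molecules, by 8.8 kcal/mol.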